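`C[C:3](=[CH2:9])[N-:4][N+:5]#[C:1]c1cccc(F)c1>>C[C:3]1=[N:4][N:5]=[C:1](c2cccc(F)c2)[CH2:9]1`

`COc1ccccc1[C:1]#[N+:5][N-:4][C:3](C)=[CH2:9]>>COc1ccccc1[C:1]1=[N:5][N:4]=[C:3](C)[CH2:9]1`

Taken from left to right as drawn, the one reaction is a 1,5-electrocyclisation of an N-vinyl nitrile imine and so is the other.

The 3-fluorophenyl member and the 2-methoxyphenyl member share one reacting chain: a methylene carbon C9 double-bonded to C3, which also carries a methyl group, then C3 bonded to N4, N4 to N5, and N5 to C1. On the left-hand side of each reaction this is an open chain, with a negative charge on N4, a positive charge on N5 and a triple bond between N5 and C1. On the right-hand side of each stands a neutral five-membered ring made of C1, N5, N4, C3 and C9. The one new bond is C1-C9, a single bond that closes the ring. C3-C9 drops to a single bond, N4-C3 rises to a double bond, and C1-N5 drops to a double bond. The two formal charges are gone. The one group changed is the substituted phenyl ring on C1. On both sides of each reaction, that phenyl ring stands directly on C1, an atom whose bonds change, and its substituent stands further off. In the 2-methoxyphenyl member, the methoxy group is on the ring carbon next to the one bonded to C1. In the 3-fluorophenyl member, the fluorine is one carbon beyond that position.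

The four reaction energies are computed at B3LYP-D3(BJ)/def2-SVP for the gas phase; lower means further towards the negative; at 1.0 kcal/mol or less apart, two reaction energies are too close to call; neither kind of energy has structures of its own: structures and harmonic frequencies are those of B3LYP-D3(BJ)/def2-SVP; either member's reaction energy is a difference between the reactant and the product, each at its lowest located minimum: right-hand side less left-hand side; free energy is meant at 298.15 K, with each molecule as an ideal gas at 1 atm.

In electronic energy, -40.7 kcal/mol is computed as the reaction energy of the 3-fluorophenyl member, -39.4 kcal/mol as that of the 2-methoxyphenyl member, so that the 3-fluorophenyl member lies 1.3 kcal/mol lower.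

Taken in free energy, the reaction energy is -37.1 kcal/mol in the 3-fluorophenyl member's case and -36.0 kcal/mol in the 2-methoxyphenyl member's, so that the 3-fluorophenyl member lies 1.1 kcal/mol lower.

The difference, the 2-methoxyphenyl member's reaction energy less the 3-fluorophenyl member's, is itself a reaction energy: that of a formal exchange, the 2-methoxyphenyl member's reaction run forwards and the 3-fluorophenyl member's run backwards.

The 3-fluorophenyl member's reaction energy shifts by +3.6 kcal/mol between electronic energy and free energy; the 2-methoxyphenyl member's shifts by +3.4 kcal/mol; the difference reads +1.3 kcal/mol in electronic energy and +1.1 kcal/mol in free energy and so changes by 0.2 kcal/mol.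

Within the class (86 counted pairs from 59 reactions), this change of the kind of energy shifts a reaction energy by 3.6 kcal/mol and the difference within a pair by 0.3 kcal/mol, median sizes; in eight pairs out of ten the difference changes by at most 0.7 kcal/mol; a lower member can be named in electronic energy in 54 pairs: in free energy the same member is lower in 49, the other in none, and the call is too close in 5; this pair was itself counted.

If the pair is a new one of this class, no correction is applied: the difference in electronic energy is taken over in free energy, and eight times out of ten that misses by 0.7 kcal/mol or less; in 49 of the 54 ranked pairs the lower member stays the same; one reaction energy alone shifts by 3.6 kcal/mol in the median, at least double the 0.3 kcal/mol of a difference; agreement between the two settings is counted; the accuracy of the harmonic treatment is a separate matter.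

This pair's own difference changes by 0.2 kcal/mol between the two settings, within the rule's 0.7 kcal/mol; in electronic energy as in free energy, the lower reaction energy belongs to the 3-fluorophenyl member.

How often such an estimate holds was counted on some computed cases of the class; for further cases it may hold less often.

With the geometries unchanged, a better level, ωB97M-V/def2-TZVP, gives electronic reaction energies of -52.2 kcal/mol for the 3-fluorophenyl member and -50.1 kcal/mol for the 2-methoxyphenyl member.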